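`C[C:5](C)=[C:3](C)C.[H]/[N:2]=[C:7](\C)O`

Look at C7, C5, N2 and C3 in `C[C:5](C)=[C:3](C)C.[H]/[N:2]=[C:7](\C)O>>C[C:5]1(C)[C:3](C)(C)[NH:2][C:7]1(C)O`: which bonds between them have to be made, and which have to give up a double bond? The steps of one class all share one pattern of changing bonds between the same elements; in this step a carbon-carbon bond forms, a carbon-nitrogen bond forms, a carbon-carbon double bond becomes a single bond and a carbon-nitrogen double bond becomes a single bond; the members are steps that start from two molecules, taken from a public data set and computed anew. The class takes in which changing bonds share an atom and leaves out all else in a structure; in size the members go up to 10 non-hydrogen atoms.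

You have two bonds to make: C7-C5 forms and N2-C3 forms. Does anything break outright? No. Two bonds already in place change their order: C3-C5 drops to a single bond, and C7-N2 drops to a single bond.

What are the two molecules? One is tetramethylethylene, an alkene made of carbon and hydrogen alone. Its double bond is C3-C5, and each of those two carbons carries two methyl groups, so neither C3 nor C5 bears a hydrogen. The other is acetimidic acid, with C7-N2 as its double bond. What sits on those two atoms? N2 carries one hydrogen, and C7 carries a methyl group and a hydroxyl group.

Which end of the alkene takes the nitrogen? As drawn, the two ends carry the same groups, and the labels alone tell them apart: N2 goes to C3 and C7 goes to C5. At the saddle point the reacting atoms form a ring of four atoms.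

What is new in the product? A four-membered ring of one nitrogen and three carbons, an azetidine. N2 bears two ring bonds and its hydrogen, C3 and C5 each bear two ring bonds and two methyl groups, and C7 bears two ring bonds, a methyl group and a hydroxyl group.

Both barriers are electronic energies in the gas phase, counted from the separated molecules, on geometries from B3LYP-D3(BJ)/def2-SVP. 71.1 kcal/mol at B3LYP/def2-SVP, 60.6 kcal/mol at B3LYP-D3(BJ)/def2-SVP: this step's barrier moves by -10.5 kcal/mol between the two. Its class, 85 steps computed alike, has a median of -7.2 kcal/mol for that change, with eight of ten from -8.4 kcal/mol to -5.9 kcal/mol: this step lies under the lower end of that span. For a next step of this class computed alike, add the class's median to its barrier at B3LYP/def2-SVP and allow 1.3 kcal/mol either way for the barrier at B3LYP-D3(BJ)/def2-SVP: it held in eight of ten or more of these steps. With nothing added this step's barrier at B3LYP/def2-SVP lies 10.5 kcal/mol from the one at B3LYP-D3(BJ)/def2-SVP; the class's median brings it to 63.9 kcal/mol, which is 3.3 kcal/mol off: outside the allowance. This step belongs to the 85 steps counted.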